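`C[C:8](=[CH2:3])/[CH:9]=[CH:1]/Cl.O=C(C(F)(F)F)[CH:4]=[CH2:7]`

Bonds to keep straight for this step: C3-C7 forms and C1-C4 forms, nothing breaks outright. Inside the diene, C3-C8 drops to a single bond, C9-C1 drops to a single bond, and C8-C9 rises to a double bond. In the other partner, C7-C4 drops to a single bond.

The diene is `C[C:8](=[CH2:3])/[CH:9]=[CH:1]/Cl`. The methyl group is on C8, the chlorine on C1, and C3 is the methylene end. The partner is `O=C(C(F)(F)F)[CH:4]=[CH2:7]`, where C4 carries the trifluoroacetyl group and C7 is the methylene end. So the two methylene ends join each other, and the chlorine-bearing carbon joins the carbon next to the carbonyl group. The product `C[C:8]1=[CH:9][C@@H:1](Cl)[C@@H:4](C(=O)C(F)(F)F)[CH2:7][CH2:3]1` is a cyclohexene with chlorine and the trifluoroacetyl group on neighbouring ring carbons.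

At the saddle point the reacting atoms form a ring of six atoms; the shape is endo, with the diene s-cis.

Note to self on how the numbers were made. The saddle point and the minima on both sides were optimised at a single level, and every other level is a single point on those structures. Convention for everything below: the level is B3LYP-D3(BJ)/def2-SVP in the gas phase and the energies are given in electronic energy, unless something else is named; a barrier is counted from the separated molecules.

Questions I want answered. How high is the barrier at the level that gave the geometries? What does the dispersion term do to it? What do the other levels make of the same saddle point, and what reaction energy goes with each?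

Starting with the geometry's own level, the calculation gives a 3.2 kcal/mol barrier in electronic energy above the separated molecules at B3LYP-D3(BJ)/def2-SVP in the gas phase. With it comes a reaction energy of -48.1 kcal/mol in electronic energy between the separate, relaxed molecules of the two sides at B3LYP-D3(BJ)/def2-SVP in the gas phase.

Next, the same thing with the dispersion term left off: the computed value is a 14.2 kcal/mol barrier in electronic energy above the separated molecules at B3LYP/def2-SVP//B3LYP-D3(BJ)/def2-SVP in the gas phase. As for the term itself, at B3LYP-D3(BJ)/def2-SVP, in electronic energy, the D3(BJ) dispersion term lowers the barrier, counted from the separated molecules, by 11.0 kcal/mol. The reaction side here is a reaction energy of -38.8 kcal/mol in electronic energy between the separate, relaxed molecules of the two sides at B3LYP/def2-SVP//B3LYP-D3(BJ)/def2-SVP in the gas phase.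

Now the other two levels, taken one basis set after the other. The single points yield a 7.4 kcal/mol barrier in electronic energy above the separated molecules at M06-2X/6-31G(d)//B3LYP-D3(BJ)/def2-SVP in the gas phase. Against the starting level, in electronic energy in the gas phase, the change from B3LYP-D3(BJ)/def2-SVP to M06-2X/6-31G(d)//B3LYP-D3(BJ)/def2-SVP raises the barrier, counted from the separated molecules, by 4.2 kcal/mol. For the whole step this comes with a reaction energy of -52.4 kcal/mol in electronic energy between the separate, relaxed molecules of the two sides at M06-2X/6-31G(d)//B3LYP-D3(BJ)/def2-SVP in the gas phase.

The remaining entry for the saddle point is a 10.4 kcal/mol barrier in electronic energy above the separated molecules at M06-2X/def2-TZVP//B3LYP-D3(BJ)/def2-SVP in the gas phase. Its reaction side is a reaction energy of -45.2 kcal/mol in electronic energy between the separate, relaxed molecules of the two sides at M06-2X/def2-TZVP//B3LYP-D3(BJ)/def2-SVP in the gas phase. For the shift, in electronic energy in the gas phase, the change from B3LYP-D3(BJ)/def2-SVP to M06-2X/def2-TZVP//B3LYP-D3(BJ)/def2-SVP raises the barrier, counted from the separated molecules, by 7.3 kcal/mol.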